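`C[C:6](=[O:1])[C@@H:2](c1ccco1)[SiH:9](C)C>>C/[C:6]([O:1][SiH:9](C)C)=[CH:2]\c1ccco1`

`C[C:6](=[O:1])[C@H:2](c1ccccn1)[SiH:9](C)C>>C/[C:6]([O:1][SiH:9](C)C)=[CH:2]\c1ccccn1`

One class holds both reactions shown: taken from left to right as drawn, either one is a 1,3-shift of a silyl group from carbon to oxygen.

The single change between the two reactions is the ring on C2: the 2-furyl member carries a five-membered furan ring, joined through the ring carbon next to the ring oxygen, and the 2-pyridyl member a six-membered pyridine ring, joined through the ring carbon next to the ring nitrogen. On the left-hand side of each reaction stands a methyl ketone, with C6 double-bonded to O1 and with C2, the carbon next to the carbonyl, bearing a hydrogen, the ring and the dimethylsilyl group through Si9. On the right-hand side stands a silyl enol ether, an isomer of the ketone. The right-hand side has one bond that the left-hand side lacks: Si9-O1 forms. One bond is gone: Si9-C2 breaks. C2-C6 rises to a double bond, and C6-O1 drops to a single bond. On both sides the changed ring sits directly on C2, one of the atoms whose bonds change: on the left C2 is a saturated carbon holding silicon, on the right an alkene carbon.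

Either member's reaction energy is a difference between the reactant and the product, each at its lowest located minimum: right-hand side less left-hand side; lower means further towards the negative; at 1.0 kcal/mol or less apart, two reaction energies are too close to call; the same structures, those optimised in the gas phase, are used in both media; the four reaction energies are electronic energies, computed at B3LYP-D3(BJ)/def2-SVP.

The 2-furyl member has a reaction energy of -11.2 kcal/mol in the gas phase, the 2-pyridyl member one of -9.7 kcal/mol, so that the 2-furyl member lies 1.5 kcal/mol lower.

In a conductor-like polarizable continuum model of toluene the reaction energy of the 2-furyl member is -10.4 kcal/mol and that of the 2-pyridyl member -9.0 kcal/mol; the difference comes to 1.4 kcal/mol, and the lower value belongs to the 2-furyl member.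

The difference, the 2-pyridyl member's reaction energy less the 2-furyl member's, is itself a reaction energy: that of a formal exchange, the 2-pyridyl member's reaction run forwards and the 2-furyl member's run backwards.

The shifts from the gas phase to the conductor-like model of toluene are +0.8 kcal/mol (the 2-furyl member) and +0.7 kcal/mol (the 2-pyridyl member); the difference was +1.5 kcal/mol and becomes +1.4 kcal/mol: a change of 0.1 kcal/mol.

The count for this class covers 196 pairs built from 185 reactions: one reaction energy shifts by 1.0 kcal/mol and a pair's difference by 0.2 kcal/mol (median sizes); in eight pairs out of ten the difference changes by 0.4 kcal/mol at most; for the 145 pairs that can be ranked in the gas phase, the ranking in the conductor-like model of toluene is the same in 143, reversed in none and too close to call in 2; this pair is part of that count.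

For one more pair from the class, no correction is applied: the difference in the gas phase is taken over in the conductor-like model of toluene, and eight times out of ten that misses by 0.4 kcal/mol or less; of the 145 ranked pairs the ranking survives in 143; single reaction energies are shifted at least twice as much, 1.0 kcal/mol against 0.2 kcal/mol in the median; agreement between the two settings is counted; the accuracy of the continuum model is a separate matter.

Carried over unchanged, this pair's difference would be off by 0.1 kcal/mol, within the 0.4 kcal/mol allowed; the ranking is the same both times: the 2-furyl member lies lower in the gas phase and in the conductor-like model of toluene.

How often such an estimate holds was counted on some computed cases of the class; for further cases it may hold less often.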